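The frontier orbital energies of the two reactants open this case, which is drawn as `C[N:3]=[N+:6]=[N-:4].Fc1cc(F)cc([C:9]#[N:7])c1>>C[n:3]1[n:6][n:4][n:7][c:9]1-c1cc(F)cc(F)c1`. Partner A is `C[N:3]=[N+:6]=[N-:4]`, which bears N3, N4 and N6, and partner B is `[N:7]#[C:9]c1cc(F)cc(F)c1`, which bears N7 and C9. In the calculation, partner A has the HOMO of partner A at -7.0 eV at B3LYP-D3(BJ)/def2-SVP and the LUMO of partner A at -0.8 eV at B3LYP-D3(BJ)/def2-SVP. Partner B has the HOMO of partner B at -7.7 eV at B3LYP-D3(BJ)/def2-SVP and the LUMO of partner B at -2.1 eV at B3LYP-D3(BJ)/def2-SVP. Which pairing of an occupied with an empty orbital lies closer? The gap from the HOMO of partner A to the LUMO of partner B at B3LYP-D3(BJ)/def2-SVP, 4.9 eV, is smaller than the gap from the HOMO of partner B to the LUMO of partner A at B3LYP-D3(BJ)/def2-SVP, 7.0 eV.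

The step drawn here, read from left to right, is a 1,3-dipolar cycloaddition of an organic azide to a cyano group.

The structures show which atoms are involved. N3 is the azide nitrogen that carries the methyl group, N6 is the central nitrogen and N4 is the terminal one. C9 is the cyano carbon, joined to a benzene ring with two fluorine atoms, and N7 is the cyano nitrogen. N3 bonds to C9 and N4 bonds to N7, so a ring closes, and the product ring consists of N3, N6, N4, N7 and C9.

How long are the two new bonds at the saddle point? The optimised structure has a single imaginary frequency of 454i cm-1 and 1.93 Å for N3-C9 and 2.10 Å for N4-N7 at the transition state. In the product, the same bonds come to an N3-C9 distance of 1.36 Å at the product end of the path and an N4-N7 distance of 1.34 Å.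

Bond orders are Wiberg bond orders in the IAO basis and charges are IAO charges, at B3LYP-D3(BJ)/def2-SVP. How far has each new bond come? The bond order of N4-N7 at the transition state, 0.35, is smaller than that of N3-C9, 0.41. The two forming bonds have made 30% of their change in bond order on average at the transition state, and the saddle point is early. Along the path the bonds change in one stage, with a synchronicity of 0.90 at the transition state. What is the state of N3-N6, N6-N4 and C9-N7 at this point? These three bonds show an N3-N6 bond order of 1.38 at the transition state, an N6-N4 bond order of 2.14 and a C9-N7 bond order of 2.43. Which partner gives electrons? Partner A has given up 0.10 e of charge at the transition state, and partner B has taken up 0.10 e of charge at the transition state.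

How high is the climb to this structure, and where does the step end? The setting, unless another is named: electronic energy, ωB97M-V/def2-TZVP//B3LYP-D3(BJ)/def2-SVP, the gas phase, with a barrier measured from the complex of the two partners. The calculation gives a barrier that comes to 29.4 kcal/mol above the complex of the two partners, in electronic energy at ωB97M-V/def2-TZVP//B3LYP-D3(BJ)/def2-SVP in the gas phase. The step ends with a reaction energy of -29.7 kcal/mol between the minima at the two ends of the path, in electronic energy at ωB97M-V/def2-TZVP//B3LYP-D3(BJ)/def2-SVP in the gas phase.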